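The reaction as drawn, `COC(=O)[C@@:9]12[C@@](C)(Cl)C[C@@H:8]([CH:5]=[CH:7]1)[O:3][C:1]2=O>>COC(=O)[C:9]1=[CH:7][CH:5]=[CH:8]C[C@]1(C)Cl.O=[C:1]=[O:3]`, carries a methyl ester group on C9, and directly next to C9 stands a ring carbon bearing a methyl group and a chlorine atom. As drawn, from left to right, this step is a retro-Diels-Alder loss of carbon dioxide from the bicyclic adduct of a 2-pyrone and an alkene.

The left side is one molecule, `COC(=O)[C@:9]12[CH:7]=[CH:5][C@H:8](C[C@]1(C)Cl)[O:3][C:1]2=O`, a bicyclic lactone with C9 and C8 as its bridgehead atoms. Three bridges of two atoms each join these bridgeheads. The lactone bridge has C1 bonded to C9 and O3 bonded to C8, and C1 also bears a carbonyl oxygen. The alkene bridge has C7 bonded to C9 and C5 bonded to C8, with a double bond drawn between C7 and C5. The third bridge consists of the carbon with the methyl group and the chlorine atom, bonded to C9, and a methylene group, bonded to C8. Each of C8, C5 and C7 carries one hydrogen, and C9 carries none. C9 and C8 are drawn as stereocentres on the left.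

The right side is two molecules. One is `O=[C:1]=[O:3]`, carbon dioxide, which holds C1 and O3. The other is `COC(=O)[C:9]1=[CH:7][CH:5]=[CH:8]C[C@]1(C)Cl`, a cyclohexadiene in which C9, C7, C5 and C8 form a chain of four ring atoms. No pair of labelled atoms is joined on the right that was not joined on the left. Two bonds of the left side are gone: C9-C1 breaks and C8-O3 breaks. Within the ring, C7-C5 drops to a single bond, C9-C7 rises to a double bond and C5-C8 rises to a double bond. In the departing fragment, O3-C1 rises to a double bond.

Each reaction energy is taken between the separate, relaxed molecules of the two sides; one set of geometries, optimised at B3LYP-D3(BJ)/def2-SVP, serves both levels; electronic energies in the gas phase are used throughout. This step's reaction energy reads -10.3 kcal/mol at B3LYP-D3(BJ)/def2-SVP and -18.0 kcal/mol at B3LYP-D3(BJ)/def2-TZVP: the reaction energy shifts by -7.7 kcal/mol. In this class, with 384 steps counted, the shift has its median at -6.7 kcal/mol; -7.5 kcal/mol to -6.2 kcal/mol holds eight of ten; among those counted, this step lies under that span. On a further step of the class, take 6.7 kcal/mol off its reaction energy at B3LYP-D3(BJ)/def2-SVP to estimate the one at B3LYP-D3(BJ)/def2-TZVP; the margin is 0.8 kcal/mol (how far the span above reaches from its median); it is the shift's spread that the margin measures: how near either level comes to the true value is another matter. This step by the rule: -10.3 kcal/mol less 6.7 kcal/mol comes to -17.0 kcal/mol; at B3LYP-D3(BJ)/def2-TZVP the calculation gives -18.0 kcal/mol; the difference, 1.0 kcal/mol, is outside the margin. With the geometries unchanged, a better level, ωB97M-V/def2-TZVP, gives this step a reaction energy of -7.8 kcal/mol.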